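I begin with the drawing: `C1CC[C:10]([N-:6][N+:3]#[C:4]C2CC2)=[C:1]([CH3:8])C1>>C1CC/[C:10](=[N:6]/[N:3]=[CH:4]/C2CC2)[C:1](=[CH2:8])C1`. C4 carries a cyclopropyl ring and stands at the end of a triple bond to N3. N3 bears the positive charge, and N6 next to it bears the negative charge. N6 sits on C10, a ring carbon. C10 is double-bonded to C1, and C1 carries the methyl group C8, which holds H8. The drawn reactant has a six-membered carbon ring and a three-membered one. On the right side, the former H8 sits on C4 and C8 is a methylene end. So the H8-C8 bond breaks and the H8-C4 bond forms. C8-C1 and C10-N6 rise to double bonds, C1-C10 drops to a single bond, and N3-C4 drops to a double bond.

The step drawn here, read from left to right, is a [1,6] shift of hydrogen from a methyl group, cis to the dipole on the far carbon of the vinyl group, to the nitrile carbon of an N-vinyl nitrile imine, giving an azine. This shift is one of two rival steps of this nitrile imine, and this calculation does not show it to beat the other, ring closure to a 4H-pyrazole.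

I fix my questions now. How high is the saddle point? From where do I count it? How far does the number move when the level changes? And when the medium changes?

Now an energy, and first its terms: what follows is electronic energy at ωB97M-V/def2-TZVP on geometries from B3LYP-D3(BJ)/def2-SVP in the gas phase, with each barrier counted from the reactant at its lowest located minimum, wherever nothing else is named. The step carries a barrier of 26.0 kcal/mol above the reactant at its lowest located minimum, in electronic energy at ωB97M-V/def2-TZVP//B3LYP-D3(BJ)/def2-SVP in the gas phase.

Next, the zero. One molecule reacts here, so there is no pair of separated partners to count from. The minimum at the reactant end of the path is a starting point of its own. Counted from there, the step carries a barrier of 23.6 kcal/mol above the minimum at the reactant end of the path, in electronic energy at ωB97M-V/def2-TZVP//B3LYP-D3(BJ)/def2-SVP in the gas phase.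

I keep the geometries and change the level. On the geometries optimised at B3LYP-D3(BJ)/def2-SVP, the saddle point's and those of the minima on both sides, the barrier in electronic energy above the reactant at its lowest located minimum in the gas phase comes to 24.6 kcal/mol at B3LYP-D3(BJ)/def2-SVP, 25.2 kcal/mol at B3LYP-D3(BJ)/def2-TZVP, 26.8 kcal/mol at M06-2X/6-311+G(d,p), 25.2 kcal/mol at ωB97X-D/def2-SVP and 26.0 kcal/mol at ωB97M-V/def2-TZVP. I take the shifts one at a time, each against the geometry's own level. To begin, in electronic energy in the gas phase, the change from B3LYP-D3(BJ)/def2-SVP to B3LYP-D3(BJ)/def2-TZVP//B3LYP-D3(BJ)/def2-SVP moves the barrier, counted from the reactant at its lowest located minimum, by 0.6 kcal/mol: the two values count as about the same. Next, in electronic energy in the gas phase, the change from B3LYP-D3(BJ)/def2-SVP to M06-2X/6-311+G(d,p)//B3LYP-D3(BJ)/def2-SVP raises the barrier, counted from the reactant at its lowest located minimum, by 2.2 kcal/mol. For the third comparison, in electronic energy in the gas phase, the change from B3LYP-D3(BJ)/def2-SVP to ωB97X-D/def2-SVP//B3LYP-D3(BJ)/def2-SVP moves the barrier, counted from the reactant at its lowest located minimum, by 0.6 kcal/mol: the two values count as about the same.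

Last comes the medium, with four continuum settings to go through. For the first, going from the gas phase to a conductor-like polarizable continuum model of acetonitrile at B3LYP-D3(BJ)/def2-SVP, in electronic energy, moves the barrier, counted from the reactant at its lowest located minimum, by 0.6 kcal/mol: the two values count as about the same. For the second, going from the gas phase to the SMD (solvation model based on density) continuum model of acetonitrile at B3LYP-D3(BJ)/def2-SVP, in electronic energy, moves the barrier, counted from the reactant at its lowest located minimum, by 0.2 kcal/mol: the two values count as about the same. For the third, going from the gas phase to a conductor-like polarizable continuum model of toluene at B3LYP-D3(BJ)/def2-SVP, in electronic energy, moves the barrier, counted from the reactant at its lowest located minimum, by 0.3 kcal/mol: the two values count as about the same. For the fourth, going from the gas phase to the SMD (solvation model based on density) continuum model of toluene at B3LYP-D3(BJ)/def2-SVP, in electronic energy, moves the barrier, counted from the reactant at its lowest located minimum, by 0.4 kcal/mol: the two values count as about the same.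

That leaves where the step leads. The step has a reaction energy of -17.8 kcal/mol between the minima at the two ends of the path, in electronic energy at B3LYP-D3(BJ)/def2-SVP in the gas phase. The same step shows a reaction energy of -23.5 kcal/mol between the minima at the two ends of the path, in electronic energy at ωB97M-V/def2-TZVP//B3LYP-D3(BJ)/def2-SVP in the gas phase.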